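Start with the two molecules as drawn. In `C1CC1[N+:8](=[CH2:1])[O-:3]` a cyclopropyl group sits on N8, which carries the positive formal charge. O3 carries the negative formal charge, and C1 is a bare methylene end, double-bonded to N8. In `CC(=O)OCC[C:7]#[CH:4]` C4 is the terminal alkyne carbon with its hydrogen. C7 bears a chain of two methylene units that ends in the ester group, joined through its oxygen.

Which alkyne carbon does each end of `[CH2:1]=[N+:8]([O-:3])C1CC1` reach? There are two answers, and two bonds form on each path. The substituted carbon at oxygen path forms C1-C4 and O3-C7: `C1CC1[N+:8](=[CH2:1])[O-:3].CC(=O)OCC[C:7]#[CH:4]>>CC(=O)OCC[C:7]1=[CH:4][CH2:1][N:8](C2CC2)[O:3]1`. The substituted carbon at carbon path forms C1-C7 and O3-C4: `C1CC1[N+:8](=[CH2:1])[O-:3].CC(=O)OCC[C:7]#[CH:4]>>CC(=O)OCC[C:7]1=[CH:4][O:3][N:8](C2CC2)[CH2:1]1`. In both, a five-membered ring closes, C1-N8 drops to a single bond and C4-C7 drops from a triple to a double bond. C7, with its chain, ends up bonded to O3 in one product and to C1 in the other.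

What could one foresee from the drawings alone? The forecaster reasoned that O3 would be the most nucleophilic end of the dipole and C1 its most electrophilic end. It reasoned that the ester would stand too far from the triple bond to conjugate with it, and it expected the chain to act as a weakly donating alkyl group. The forecaster argued that the orbital coefficients of the alkyne would pair O3 with C7 and C1 with C4. The forecaster thought that the chain would sit next to C1 and near the cyclopropyl group if C1 bonded to C7. It judged that a chain on the carbon bonding to oxygen would have more room. The forecaster expected that the path forming O3-C7 and C1-C4 would have the lower barrier, and it guessed a size for the gap.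

Unless something else is named, an energy here is an electronic energy at ωB97M-V/def2-TZVP on geometries from B3LYP-D3(BJ)/def2-SVP in the gas phase and a barrier is counted from the separated molecules. On the order of the two barriers, the blind forecast that the substituted carbon at oxygen path would have the lower barrier holds: the barrier in electronic energy above the separated molecules at ωB97M-V/def2-TZVP//B3LYP-D3(BJ)/def2-SVP in the gas phase on the substituted carbon at oxygen path, 12.6 kcal/mol, is lower than that on the substituted carbon at carbon path, 13.9 kcal/mol. The blind forecast of 2.0 kcal/mol for the gap by which the substituted carbon at oxygen path would lie below the other, both barriers taken in electronic energy above the separated molecules at ωB97M-V/def2-TZVP//B3LYP-D3(BJ)/def2-SVP in the gas phase, came out 0.7 kcal/mol too large, which counts as a hit.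

What do the two saddle points look like? By bond order is meant the Wiberg bond order in the IAO basis, by charge the IAO charge, at B3LYP-D3(BJ)/def2-SVP. At each transition state the reacting atoms form a ring of five atoms. On the route that joins O3 to C7, the optimised structure has C1-C4 at 2.10 Å and O3-C7 at 2.17 Å at the transition state of the substituted carbon at oxygen path. The route that joins O3 to C4 has C1-C7 at 2.12 Å and O3-C4 at 2.10 Å at the transition state of the substituted carbon at carbon path. As for the position along each path, the transition state is early in both paths.

Now the two barriers side by side. The substituted carbon at oxygen path is favoured over the substituted carbon at carbon path, of the paths computed, and the barrier in electronic energy above the separated molecules at ωB97M-V/def2-TZVP//B3LYP-D3(BJ)/def2-SVP in the gas phase of the substituted carbon at oxygen path lies 1.3 kcal/mol below that of the substituted carbon at carbon path.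

What sets the two transition states apart? The atoms of the nitrone come next. At the methylene end, the charge on C1 at the transition state of the substituted carbon at carbon path, -0.19 e, and that at the transition state of the substituted carbon at oxygen path, -0.17 e, are about the same. At the oxygen end, the charge on O3 at the transition state of the substituted carbon at carbon path, -0.43 e, is more positive than that at the transition state of the substituted carbon at oxygen path, -0.47 e.

And the alkyne carbons? The route that joins O3 to C7 has -0.26 e on C4 at the transition state of the substituted carbon at oxygen path and 0.02 e on C7. The route that joins O3 to C4 has -0.17 e on C4 at the transition state of the substituted carbon at carbon path and -0.08 e on C7.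

What of the two ring products? For these, the reaction energy in electronic energy between the separate, relaxed molecules of the two sides at ωB97M-V/def2-TZVP//B3LYP-D3(BJ)/def2-SVP in the gas phase on the substituted carbon at carbon path, -50.4 kcal/mol, is higher than that on the substituted carbon at oxygen path, -53.2 kcal/mol.

One comparison remains, on the barriers at the level of the geometries. There, the barrier in electronic energy above the separated molecules at B3LYP-D3(BJ)/def2-SVP in the gas phase on the substituted carbon at carbon path, 8.9 kcal/mol, is higher than that on the substituted carbon at oxygen path, 6.5 kcal/mol.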